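`C/[CH:8]=[N:7]\N.N[CH:6](O)[CH3:1]`

C6 carries an amino group and a hydroxyl group, and next to it stands C1, a plain methyl carbon. In the other molecule, C8 carries a methyl group and is double-bonded to N7, and N7 carries an amino group. The reaction as drawn is `C/[CH:8]=[N:7]\N.N[CH:6](O)[CH3:1]>>N[C:6](O)=[CH2:1].C[CH2:8][NH:7]N`.

C6 gives up H6 to C8, and C1 gives up H1 to N7. So C6-H6 and C1-H1 break, while H6-C8 and H1-N7 form. C6-C1 rises to a double bond and C8-N7 drops to a single bond. The reacting atoms form a ring of six atoms at the transition state.

From the structures, the forecaster reasoned that the two groups on C6 would push electrons toward it. H6 should then leave with hydride character toward C8. H1 has no such help on the methyl carbon, and it should cross to N7 as a proton. The forecaster expected C6-H6 to change first and H1-N7 to trail. The forecaster reasoned that the hydride motion would create a charge separation, so the proton transfer should follow in a single stage. The forecaster judged the reaction roughly thermoneutral, so the transition state should be central. Stretching two carbon-hydrogen bonds at once in a cyclic array should be costly. The groups on C6 should lower that cost, but C1-H1 should stay stubborn. The forecaster inferred a value for the barrier from that balance.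

Now to the calculation. Energies are given in electronic energy at B3LYP-D3(BJ)/def2-SVP in the gas phase, unless something else is named, and a barrier is counted from the complex of the two partners. Throughout, the bond orders are of Wiberg's kind, in the IAO basis.

Watch H6 as it passes from C6 to C8: at 25% of the stretch of the path in which the bonds change the electronic energy at B3LYP-D3(BJ)/def2-SVP in the gas phase is 43.6 kcal/mol above the complex of the two partners, with H6-C8 at 1.51 Å (bond order 0.31), H1-N7 at 1.91 Å (0.07), C6-H6 at 1.38 Å (0.58), C1-H1 at 1.11 Å (0.88).

Where does the transition state lie? The transition state comes at 48% of the stretch of the path in which the bonds change. The blind forecast that the transition state would be central holds: the four forming and breaking bonds have made 49% of their change in bond order at the transition state, on average: by that measure (under 40% early, over 60% late) it is central; where it lies on the way, in per cent of the stretch, is another measure.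

Do the bonds change together or one after the other? C6-H6 is half changed at 30% of the stretch of the path in which the bonds change, and C1-H1 is half changed at 76% of that stretch. Concerning the sequence, the blind forecast that C6-H6 would change before H1-N7 along the path holds: along the path C6-H6 changes before H1-N7. The forecast that the path would run in one stage holds: along the path the bonds change in one stage.

How high is the top of the climb? The calculation puts it at a barrier of 61.9 kcal/mol in electronic energy above the complex of the two partners at ωB97M-V/def2-TZVP//B3LYP-D3(BJ)/def2-SVP in the gas phase. The path's own figure is a barrier of 51.8 kcal/mol in electronic energy above the complex of the two partners at B3LYP-D3(BJ)/def2-SVP in the gas phase. The blind forecast of 38.0 kcal/mol for the barrier in electronic energy above the complex of the two partners at B3LYP-D3(BJ)/def2-SVP in the gas phase lies 13.8 kcal/mol under the calculated value.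

Now look at H1, moving from C1 to N7: at 75% of the stretch of the path in which the bonds change the electronic energy at B3LYP-D3(BJ)/def2-SVP in the gas phase is 48.2 kcal/mol above the complex of the two partners, with H6-C8 at 1.13 Å (bond order 0.87), H1-N7 at 1.44 Å (0.41), C6-H6 at 2.07 Å (0.05), C1-H1 at 1.34 Å (0.51). The point at 75% of that stretch is not the path's end: its energy stands 38.6 kcal/mol above the minimum at the product end of the path. The calculation gives a reaction energy in electronic energy between the minima at the two ends of the path at B3LYP-D3(BJ)/def2-SVP in the gas phase that comes to 9.6 kcal/mol. At this level and between these minima, the reaction is more uphill than the forecaster's guess of roughly thermoneutral.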